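`C/[CH:9]=[CH:6]/c1cc(F)cc(F)c1.C[C:10](=[O:5])[O:7][OH:4]`

A methyl group sits on C9 and a ring with two fluorines sits on C6, the two ends of the double bond in `C/[CH:9]=[CH:6]/c1cc(F)cc(F)c1.C[C:10](=[O:5])[O:7][OH:4]>>C[C@@H:9]1[C@@H:6](c2cc(F)cc(F)c2)[O:4]1.C[C:10]([OH:5])=[O:7]`. Both fluorines stand meta to the ring carbon that bears C6. In the other partner, O4 bears H4 and is joined to O7, and O7 is bound to C10, which also holds the carbonyl oxygen O5 and a methyl group.

Which bonds change as drawn? C9-O4 and C6-O4 form, O4-O7 and O4-H4 break, and H4-O5 forms. The product keeps a three-membered ring beside a carboxylic acid.

The step drawn here, read from left to right, is an epoxidation of an alkene by a peracid (the Prilezhaev reaction).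

What would the structures alone lead one to expect? The forecaster reasoned that the methyl group would lift the filled orbital of the alkene and bring the barrier down. The aryl ring should help as well through conjugation, but the two fluorines were expected to take back part of that help. The forecaster argued that trading a weak oxygen-oxygen bond and the alkene pi bond for two strong carbon-oxygen bonds should put the products below the reactants, and that the new ring and the lost conjugation would trim that gain.

How high is the climb? Unless something else is named, barriers are counted from the separated molecules and given in electronic energy, in the gas phase, at ωB97M-V/def2-TZVP//B3LYP-D3(BJ)/def2-SVP. The calculation finds a 23.7 kcal/mol barrier at ωB97M-V/def2-TZVP//B3LYP-D3(BJ)/def2-SVP in the gas phase, in electronic energy, above the separated molecules. The blind forecast of 16.0 kcal/mol for the barrier in electronic energy above the separated molecules at ωB97M-V/def2-TZVP//B3LYP-D3(BJ)/def2-SVP in the gas phase came out 7.7 kcal/mol too low.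

What happens when the kind of energy changes? The first correction brings a 23.4 kcal/mol barrier at ωB97M-V/def2-TZVP//B3LYP-D3(BJ)/def2-SVP in the gas phase, in electronic energy with zero-point energy, above the separated molecules. The next one gives a 23.4 kcal/mol barrier at ωB97M-V/def2-TZVP//B3LYP-D3(BJ)/def2-SVP in the gas phase, in enthalpy, above the separated molecules.

The free energy of activation is the free energy of the saddle point minus that of the starting molecules, the quantity that enters the rate of the step. The calculation then yields a 34.4 kcal/mol barrier at ωB97M-V/def2-TZVP//B3LYP-D3(BJ)/def2-SVP in the gas phase, in free energy (harmonic, 1 atm), above the separated molecules. A different handling of the low modes leads to a 36.2 kcal/mol barrier at ωB97M-V/def2-TZVP//B3LYP-D3(BJ)/def2-SVP in the gas phase, in free energy (low modes after Grimme, 1 atm), above the separated molecules. A change of standard state brings a 32.5 kcal/mol barrier at ωB97M-V/def2-TZVP//B3LYP-D3(BJ)/def2-SVP in the gas phase, in free energy (harmonic, 1 M), above the separated molecules. The same change, with the low modes handled as before, leaves a 34.3 kcal/mol barrier at ωB97M-V/def2-TZVP//B3LYP-D3(BJ)/def2-SVP in the gas phase, in free energy (low modes after Grimme, 1 M), above the separated molecules.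

What does the method do on fixed structures? Level after level on the same structures (the saddle point and the minima on both sides, from B3LYP-D3(BJ)/def2-SVP), the barrier in electronic energy above the separated molecules in the gas phase reads 11.4 kcal/mol at B3LYP-D3(BJ)/def2-SVP, 12.8 kcal/mol at B3LYP-D3(BJ)/def2-TZVP, 15.4 kcal/mol at PBE0-D3(BJ)/def2-SVP, 16.6 kcal/mol at PBE0-D3(BJ)/def2-TZVP and 23.7 kcal/mol at ωB97M-V/def2-TZVP.

Taken one at a time, the shifts run like this. With B3LYP-D3(BJ)/def2-SVP as the reference, B3LYP-D3(BJ)/def2-TZVP//B3LYP-D3(BJ)/def2-SVP gives a barrier, counted from the separated molecules, that is 1.4 kcal/mol higher, in electronic energy in the gas phase. A change of functional is the next case: with B3LYP-D3(BJ)/def2-SVP as the reference, PBE0-D3(BJ)/def2-SVP//B3LYP-D3(BJ)/def2-SVP gives a barrier, counted from the separated molecules, that is 4.0 kcal/mol higher, in electronic energy in the gas phase. For the last of these pairings, with B3LYP-D3(BJ)/def2-SVP as the reference, PBE0-D3(BJ)/def2-TZVP//B3LYP-D3(BJ)/def2-SVP gives a barrier, counted from the separated molecules, that is 5.2 kcal/mol higher, in electronic energy in the gas phase.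

Where does the step lead? The path closes with a reaction energy of -54.7 kcal/mol at ωB97M-V/def2-TZVP//B3LYP-D3(BJ)/def2-SVP in the gas phase, in electronic energy, between the minima at the two ends of the path. The geometry's own level gives a reaction energy of -54.5 kcal/mol at B3LYP-D3(BJ)/def2-SVP in the gas phase, in electronic energy, between the minima at the two ends of the path. The step also shows a reaction energy of -50.8 kcal/mol at ωB97M-V/def2-TZVP//B3LYP-D3(BJ)/def2-SVP in the gas phase, in electronic energy, between the separate, relaxed molecules of the two sides. The blind forecast of -53.0 kcal/mol for the reaction energy in electronic energy between the separate, relaxed molecules of the two sides at ωB97M-V/def2-TZVP//B3LYP-D3(BJ)/def2-SVP in the gas phase came out 2.2 kcal/mol too low.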